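In `O=[N:3][NH:5][CH2:8][CH3:9]>>[NH:5]=[CH2:8].O=[N:3][CH3:9]` the bond C9-N3 has to be made, and the bonds C8-C9 and N5-N3 have to be broken. The steps of its class are taken from two public data sets and computed anew: those in which the same pattern of bonds between the same elements forms, breaks and changes in order. The reactant, `[CH3:9][CH2:8][NH:5][N:3]=O`, is an open-chain nitrosamine carrying an ethyl group, and neither a ring nor a formal charge is drawn in it. Its heavy atoms form one unbranched chain, running from the terminal oxygen through N3, N5 and C8 to C9. The oxygen is joined to N3 by a double bond, and this bond is drawn unchanged on both sides of the arrow. N3 bears that oxygen and N5 and carries no hydrogen. N5 bears one hydrogen and stands between N3 and C8. C8 is a methylene carbon, and C9 is the methyl carbon at the end of the chain. N5-N3 and C8-C9 are both drawn as single bonds in the reactant. C9 travels with its three hydrogens from C8 to N3, and no hydrogen changes its atom. At the saddle point the reacting atoms N3, N5, C8 and C9 form a ring of four atoms. One molecule gives two. In `[CH2:8]=[NH:5]`, methanimine, C8-N5 rises to a double bond, with two hydrogens on C8 and one on N5. In `[CH3:9][N:3]=O`, nitrosomethane, the new bond joins the methyl carbon C9 to N3, which keeps its oxygen. Barriers from the minimum at the reactant end of the path, in electronic energy, in the gas phase, on geometries optimised at B3LYP-D3(BJ)/def2-SVP. 90.0 kcal/mol at M06-2X/def2-TZVP, 89.3 kcal/mol at ωB97M-V/def2-TZVP: this step's barrier moves by -0.7 kcal/mol between the two. Among the 48 steps of its class computed alike the median move is -1.0 kcal/mol; between -1.9 kcal/mol and 0.0 kcal/mol lie eight of ten: this step lies inside that span. A next step of this class computed alike: its barrier at M06-2X/def2-TZVP plus the class's median, give or take 1.0 kcal/mol, is what to expect at ωB97M-V/def2-TZVP: it held in eight of ten or more of these steps. For this step too the sum came within the allowance: 89.0 kcal/mol, 0.3 kcal/mol from its barrier at ωB97M-V/def2-TZVP; without the median added the miss is 0.7 kcal/mol; this step is one of the 48 steps counted.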